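`CO[c:7]1o[cH:9][cH:8][cH:5]1.C/[CH:1]=[CH:4]\C#N>>CO[C@:7]12O[C@H:9]([CH:8]=[CH:5]1)[C@@H:1](C)[C@H:4]2C#N`

`Cl[c:7]1o[cH:9][cH:8][cH:5]1.C/[CH:1]=[CH:4]\C#N>>C[C@H:1]1[C@H:9]2O[C@:7](Cl)([CH:5]=[CH:8]2)[C@H:4]1C#N`

Each of the two reactions drawn here, read from left to right, is a Diels-Alder reaction.

Common to the methoxy member and the chloro member are the dienophile and the five-membered furan ring that serves as the diene. The dienophile is a butenenitrile: C1 carries a methyl group, C4 a cyano group, and the two groups stand cis across the C4-C1 double bond. The furan ring runs from C7 through C5 and C8 to C9 and closes through the ring oxygen. In both reactions two bonds form, C7-C4 and C9-C1. No bond breaks. C4-C1 drops to a single bond, as do C7-C5 and C8-C9, and C5-C8 rises to a double bond. The one change lies on C7: the methoxy member carries a methoxy group there, bound through its oxygen, and the chloro member carries a chlorine atom. The varied group sits directly on an atom that gains a bond, C7, which joins the cyano-bearing C4. Each product is an oxygen-bridged bicycle: a six-membered carbon ring of C7, C5, C8, C9, C1 and C4, spanned between C7 and C9 by the former ring oxygen, with C5-C8 as its double bond. C7 keeps the varied group, C1 the methyl group and C4 the cyano group.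

The barriers are told in electronic energy, in the gas phase; either member's barrier starts from the separated molecules; two barriers that lie 1.0 kcal/mol or less apart count as too close to call; each structure is the one optimised at B3LYP-D3(BJ)/def2-SVP, whatever the level of its energy. Each member's transition state is the exo one; the endo paths are not compared here.

At B3LYP-D3(BJ)/def2-SVP the calculation gives 13.4 kcal/mol for the methoxy member and 18.6 kcal/mol for the chloro member; between the two lies a gap of 5.2 kcal/mol, the methoxy member being the lower.

For the methoxy member the barrier at ωB97M-V/def2-TZVP is 18.3 kcal/mol, for the chloro member it is 22.5 kcal/mol; the gap is 4.2 kcal/mol, and the lower barrier is the methoxy member's.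

The methoxy member's barrier moves by +4.9 kcal/mol from B3LYP-D3(BJ)/def2-SVP to ωB97M-V/def2-TZVP, the chloro member's by +3.9 kcal/mol; taken as the chloro member's barrier less the methoxy member's, the gap is +5.2 kcal/mol at B3LYP-D3(BJ)/def2-SVP and +4.2 kcal/mol at ωB97M-V/def2-TZVP, a move of 1.0 kcal/mol.

For the 3,504 pairs counted in this class, which 3,747 reactions make up, the sizes of the moves have these medians: 6.8 kcal/mol for a barrier, 0.4 kcal/mol for a gap; for eight of ten gaps the move is 0.8 kcal/mol or less; the order that is called at B3LYP-D3(BJ)/def2-SVP, in 2,050 pairs, stands at ωB97M-V/def2-TZVP in 1,708, is turned round in 3 and is too close to call in 339; this pair is among those counted.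

Turning to a further pair of the class, the gap at ωB97M-V/def2-TZVP is usually found within 0.8 kcal/mol of the gap at B3LYP-D3(BJ)/def2-SVP; against a gap's 0.4 kcal/mol, a barrier's own median move is 6.8 kcal/mol: twice as much or more; none of these numbers says how accurate either level is.

This pair's gap moves by 1.0 kcal/mol, beyond the 0.8 kcal/mol that eight of ten keep; the order of the two holds, with the methoxy member the lower at B3LYP-D3(BJ)/def2-SVP as at ωB97M-V/def2-TZVP.

How often such an estimate holds was counted on some computed cases of the class; for further cases it may hold less often.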